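`C/[C:7]([CH3:2])=[C:4](\c1ccoc1)[CH:8]=[O:6]`

A: On C7 sit two methyl groups, and C2 is the carbon of one of them, carrying H2. On C4 sit the furan ring and the aldehyde carbon C8, which is double-bonded to O6. The step as drawn is `C/[C:7]([CH3:2])=[C:4](\c1ccoc1)[CH:8]=[O:6]>>C[C:7](=[CH2:2])/[C:4](c1ccoc1)=[CH:8]\[OH:6]`.

B: Which bonds must change?

A: H2-C2 breaks and H2-O6 forms. In the drawing, C2-C7 rises to a double bond, C7-C4 drops to a single bond, C4-C8 rises to a double bond and C8-O6 drops to a single bond. The chain of atoms runs from C2 through C7, C4 and C8 to O6.

A: The step drawn here, read from left to right, is a [1,5] sigmatropic shift of hydrogen from a methyl group, cis to the carbonyl group, to the oxygen of an enone or enal, giving a dienol.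

B: What would one expect from the structures alone?

A: The forecaster pictured a cyclic shift with one transition state, so the path would run in one stage. The forecaster expected H2 to sit bridged between C2 and O6 at the saddle, with the two bonds changing in step. The forecaster expected a dienol less stable than the aldehyde, and it reasoned that the transition state would be late. The forecaster reasoned that the strength of the methyl carbon-hydrogen bond would set the height of the barrier.

B: Then to the calculation. On what footing do its numbers stand?

A: In what comes, unless something else is named, barriers are counted from the minimum at the reactant end of the path and given in electronic energy, in the gas phase, at B3LYP-D3(BJ)/def2-SVP. Here charges are IAO charges and bond orders are Wiberg bond orders in the IAO basis.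

B: Take H2 between C2 and O6. Where does it stand?

A: Once 1% of the stretch of the path in which the bonds change lies behind, the electronic energy at B3LYP-D3(BJ)/def2-SVP in the gas phase has come to 8.4 kcal/mol above the minimum at the reactant end of the path; H2-O6 measures 1.87 Å (bond order 0.04), H2-C2 measures 1.10 Å (0.88).

B: Where does the transition state lie?

A: The transition state lies at 43% of the stretch of the path in which the bonds change. The blind forecast that the transition state would be late does not hold: early or late is judged here by the bond orders: on average the two forming and breaking bonds have come 53% of their way at the transition state (early under 40%, late over 60%), which makes it central; the place on the way, in per cent of the stretch, is a second measure.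

B: How high is the climb to that saddle?

A: The climb comes out as a barrier of 29.0 kcal/mol above the minimum at the reactant end of the path, in electronic energy at ωB97M-V/def2-TZVP//B3LYP-D3(BJ)/def2-SVP in the gas phase. Beside it stands a barrier of 25.8 kcal/mol above the minimum at the reactant end of the path, in electronic energy at B3LYP-D3(BJ)/def2-SVP in the gas phase. The blind forecast of 35.0 kcal/mol for the barrier in electronic energy above the minimum at the reactant end of the path at B3LYP-D3(BJ)/def2-SVP in the gas phase came out 9.2 kcal/mol too high.

B: Do H2-C2 and H2-O6 change one after the other?

A: At the transition state, H2-C2 and H2-O6 are about equally far along. On the sequence, the blind forecast that the two bonds would change together along the path is left without a verdict here.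

B: How many stages does the path have?

A: The forecast that the path would run in one stage holds: the path has a single stage.

B: Stay with H2-O6 and H2-C2 further on. Where do they stand?

A: Once 51% of the stretch of the path in which the bonds change lies behind, the electronic energy at B3LYP-D3(BJ)/def2-SVP in the gas phase has come to 23.2 kcal/mol above the minimum at the reactant end of the path; H2-O6 measures 1.10 Å (bond order 0.58), H2-C2 measures 1.52 Å (0.26). The path goes on beyond the point at 51% of that stretch: the energy there is still 14.4 kcal/mol above the minimum at the product end of the path. The calculation gives a reaction energy of 8.8 kcal/mol between the minima at the two ends of the path, in electronic energy at B3LYP-D3(BJ)/def2-SVP in the gas phase.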